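How close can a forecast made from the structures alone come to the transition state of this step?

Let us start with what the forecaster could see, and what not. It had the two structures, the bonds that change, the level, the medium and the question. It had no number from the calculation: no energy, no length, no bond order. So let us read the drawing first, as it did.

The step as drawn is `CCC[N-:9]/[N+:3](C)=[N:2]/C.C[CH:1]=[CH2:6]>>CCC[N:9]1[N:3](C)[N:2](C)[C@H:1](C)[CH2:6]1`.

As drawn, from left to right, this step is a 1,3-dipolar cycloaddition of an azimine to an alkene.

Partner A is `CCC[N-:9]/[N+:3](C)=[N:2]/C`, which bears N2, N3 and N9, and partner B is `[CH2:6]=[CH:1]C`, which bears C1 and C6.

Go along partner A atom by atom. N9 carries the propyl group and the formal negative charge. N3, in the middle, carries a methyl group and the formal positive charge. N2 carries a methyl group and is joined to N3 by the double bond. In partner B, C1 carries the methyl group and C6 is the methylene end of the double bond. Two bonds form, N2-C1 and N9-C6, and the product is a ring of five atoms: N9, N3, N2, C1 and C6. N2-N3 drops to a single bond, and so does C1-C6.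

Here is how the reasoning went from there. The forecaster thought that the formally anionic N9 should have the largest nucleophilic coefficient, which is probably a mistake, since resonance shares the charge and makes N9 and N2 nearly alike. It reasoned that the unsubstituted C6 should be the most accepting end of the alkene (probably also a mistake, since the methyl group makes C6 the more nucleophilic end), and that N9-C6 should be the more advanced bond. The methyl group on C1 was thought to delay the contact of N2 with C1. N9-C6 should therefore be the shorter of the two forming bonds. The forecaster reasoned that a charged, nitrogen-rich dipole of this kind should have a small frontier-orbital gap toward an ordinary alkene. The forecaster concluded that the barrier should be modest. The forecaster judged that a strongly exothermic step with such a barrier should have an early transition state. It pictured both forming bonds as still long there. The forecaster concluded with a figure for the barrier, a figure for each forming bond and a call on the position of the transition state.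

Now we can go through the calculation one item at a time. The setting, unless another is named: electronic energy, ωB97M-V/def2-TZVP//B3LYP-D3(BJ)/def2-SVP, the gas phase, with a barrier measured from the separated molecules. The path computed for this step runs through the endo saddle point.

Begin with the energy of the whole step: the calculation sets the ring against its two partners with a -35.7 kcal/mol reaction energy at ωB97M-V/def2-TZVP//B3LYP-D3(BJ)/def2-SVP in the gas phase, in electronic energy, between the separate, relaxed molecules of the two sides. The climb to the saddle point comes out as a barrier of 27.2 kcal/mol at ωB97M-V/def2-TZVP//B3LYP-D3(BJ)/def2-SVP in the gas phase, in electronic energy, above the separated molecules. The blind forecast of 12.0 kcal/mol for the barrier in electronic energy above the separated molecules at ωB97M-V/def2-TZVP//B3LYP-D3(BJ)/def2-SVP in the gas phase proved 15.2 kcal/mol too low.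

That saddle point has a single imaginary frequency of 374i cm-1, and the path runs in one stage.

Next come the two forming bonds, one at a time. The optimised structure has N2-C1 measuring 2.15 Å at the transition state. The forecast of 2.35 Å for N2-C1 proved 0.20 Å too long. The path ends with N2-C1 measuring 1.47 Å at the product end of the path.

Turn now to the other bond. The same structure has N9-C6 measuring 2.09 Å at the transition state. The forecast of 2.15 Å for N9-C6 proved 0.06 Å too long, which counts as a hit. At the close of the path stands N9-C6 measuring 1.46 Å at the product end of the path.

One question remains, and for it we need bond orders. The bond orders are of Wiberg's kind, in the IAO basis and the charges are IAO charges, at B3LYP-D3(BJ)/def2-SVP. On the two forming bonds, the bond order of N2-C1 at the transition state, 0.38, and that of N9-C6, 0.42, are about the same. Inside the partners there are a bond order of 1.27 for N2-N3 at the transition state, a bond order of 1.27 for N9-N3 and a bond order of 1.47 for C1-C6. Counted as progress, N2-C1 has covered 39% of the way to its product bond order, and N9-C6 has covered 42% of the way to its product bond order. At the transition state, N9-C6 and N2-C1 are about equally far along, with a synchronicity of 0.96 at the transition state. On average the two forming bonds stand at 41% of their change in bond order at the transition state. The blind forecast that the transition state would be early does not hold: the transition state is central.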